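`N#C[S@:3]([S:9][CH3:4])=[O:1]`

The single change between the two reactions is the group on S3: a cyano group in one member, a 4-bromophenyl group in the other. The cyano member is drawn as `N#C[S@:3]([S:9][CH3:4])=[O:1]>>[CH2:4]=[S:9].N#C[S:3][OH:1]`, the 4-bromophenyl member as `Brc1ccc([S@:3]([S:9][CH3:4])=[O:1])cc1>>[CH2:4]=[S:9].Brc1ccc([S:3][OH:1])cc1`. Everything else is shared. In each reactant, S3 carries O1 and S9, and S9 carries the methyl carbon C4, which holds the hydrogen H4. In the step, H4 moves from C4 to O1: H4-O1 forms, H4-C4 breaks and S9-S3 breaks, while C4-S9 rises to a double bond and S3-O1 drops to a single bond. One product holds C4 and S9 alone; the other keeps the varied group on S3, with S3 bonded to O1 and O1 bonded to the former H4. The varied group stands directly on an atom of a breaking bond, and one bond away from O1, the atom that receives H4.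

Two questions are open. How high is the barrier in each member? And does the exchange of the group on S3 reach all of the bonds that change at the transition state, or only some of them?

Unless something else is named, barriers are counted from the reactant at its lowest located minimum and given in electronic energy, in the gas phase, at ωB97M-V/def2-TZVP//B3LYP-D3(BJ)/def2-SVP. Across the pair, from the 4-bromophenyl member to the cyano member the barrier in electronic energy above the reactant at its lowest located minimum at ωB97M-V/def2-TZVP//B3LYP-D3(BJ)/def2-SVP in the gas phase goes down by 1.2 kcal/mol, from 29.9 kcal/mol to 28.7 kcal/mol.

The transition states come next. In the cyano member, the reacting atoms form a ring of five atoms there. Bond orders are Wiberg bond orders in the IAO basis, at B3LYP-D3(BJ)/def2-SVP. S9-S3 stands on the atom that bears the group, and its length is the next question. The two members are about the same in the S9-S3 distance and the synchronicity, all at the transition state. O1 stands one bond from S3. How long is H4-O1 in the two saddle points? H4-O1 at the transition state of the 4-bromophenyl member, 1.20 Å, is shorter than that bond at the transition state of the cyano member, 1.25 Å. The partner bond at H4 is H4-C4, and here H4-C4 at the transition state of the 4-bromophenyl member, 1.41 Å, is longer than that bond at the transition state of the cyano member, 1.36 Å.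

How far has each bond come within a member? H4-O1, H4-C4 and S9-S3 are about equally far along at the transition state of the 4-bromophenyl member, and at the transition state of the cyano member, H4-O1, H4-C4 and S9-S3 are about equally far along. In numbers, the three forming and breaking bonds have made 59% of their change in bond order on average at the transition state of the 4-bromophenyl member, and the three forming and breaking bonds have made 54% of their change in bond order on average at the transition state of the cyano member. The transition state is central in both members.

Where does each step end? The reaction energy in electronic energy between the separate, relaxed molecules of the two sides at ωB97M-V/def2-TZVP//B3LYP-D3(BJ)/def2-SVP in the gas phase for the cyano member, 17.5 kcal/mol, is lower than that for the 4-bromophenyl member, 26.1 kcal/mol. Another pair of barriers stands beside the first: the barrier in electronic energy above the reactant at its lowest located minimum at B3LYP-D3(BJ)/def2-SVP in the gas phase for the 4-bromophenyl member, 18.3 kcal/mol, is higher than that for the cyano member, 15.8 kcal/mol.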